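Here is what the forecaster saw, and you start from the same drawing: `N/[CH:3]=[N:9]\C[CH2:1][NH:2]O>>N[C@H:3]([N:9]1C[CH2:1]1)[NH:2]O`. The forecaster reasoned that N9 would attack C1 from the back side and close a three-membered ring. Now read the chain with me. C3 carries an amino group and a double bond to N9, N9 reaches C1 through one further carbon, and C1 carries N2, which bears a hydroxyl group. In the drawing C1-N2 breaks, N2-C3 forms, C1-N9 closes the ring and C3-N9 drops to a single bond.

What would all of that cost? The forecaster judged that N2 with its hydroxyl would be a poor leaving group. Attack by N9 should also cost the conjugated amidine its delocalization. The forecaster thought the angle at C1 would be forced in so small a ring, and it pictured N2 swinging over to C3 on its way out. The forecaster reasoned that each of these features would push the barrier up. The forecaster concluded that the step should be uphill because the conjugated amidine would give way to an aziridine and a saturated carbon at C3. The forecaster guessed a late transition state from that, and it reasoned its way to a figure for the barrier and a distance for each of the two forming bonds.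

Now you open the calculation. For everything that comes next, the level is ωB97M-V/def2-TZVP//B3LYP-D3(BJ)/def2-SVP in the gas phase and the energies are given in electronic energy, unless something else is named; a barrier is counted from the minimum at the reactant end of the path. How high is the climb? The barrier in electronic energy above the minimum at the reactant end of the path in the gas phase, always with the saddle point and the minima on both sides as optimised at B3LYP-D3(BJ)/def2-SVP, comes to 74.1 kcal/mol at B3LYP-D3(BJ)/def2-SVP, 79.1 kcal/mol at M06-2X/def2-TZVP and 76.5 kcal/mol at ωB97M-V/def2-TZVP. The blind forecast of 52.0 kcal/mol for the barrier in electronic energy above the minimum at the reactant end of the path at ωB97M-V/def2-TZVP//B3LYP-D3(BJ)/def2-SVP in the gas phase lies 24.5 kcal/mol under the calculated value.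

Next come the distances, and you begin with the bond that N2 makes to C3. For N2-C3 the path ends with an N2-C3 distance of 1.45 Å at the product end of the path, and the saddle point has an N2-C3 distance of 1.51 Å at the transition state. The forecast of 2.00 Å for N2-C3 is 0.49 Å longer than the calculated value. What about the ring closure at N9? For C1-N9 the path ends with a C1-N9 distance of 1.45 Å at the product end of the path, and the saddle point has a C1-N9 distance of 2.17 Å at the transition state. On that distance, the forecast of 2.05 Å for C1-N9 is 0.12 Å shorter than the calculated value and counts as a hit. And the bond that breaks? C1-N2 opens the path with a C1-N2 distance of 1.45 Å at the reactant end of the path and stands at the saddle point with a C1-N2 distance of 2.25 Å at the transition state.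

How far has each bond come? The charges are IAO charges and the bond orders are of Wiberg's kind, in the IAO basis, at B3LYP-D3(BJ)/def2-SVP. At the saddle point you read N2-C3 with a bond order of 0.88 at the transition state, C1-N9 with a bond order of 0.43 and C1-N2 with a bond order of 0.36. The old double bond shows C3-N9 with a bond order of 1.14. Turn those into progress along the path. N2-C3 stands at 89% of its change in bond order, and C1-N9 stands at 44% of its change in bond order. C1-N2 stands at 65% of its change in bond order, and on average the three forming and breaking bonds stand at 66% of their change in bond order. You can also note a synchronicity of 0.82 at the transition state. So where on the path does the saddle point lie? The blind forecast that the transition state would be late holds: the transition state is late.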